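`C[B:2](C)[CH2:1]/[CH:8]=[CH:5]/c1cccc(C#N)c1`

Which bonds have to be made and broken here? B2-C5 has to be made and B2-C1 has to be broken, in this reaction as drawn: `C[B:2](C)[CH2:1]/[CH:8]=[CH:5]/c1cccc(C#N)c1>>C[B:2](C)[C@H:5](c1cccc(C#N)c1)[CH:8]=[CH2:1]`. The step drawn here, read from left to right, is a 1,3-borotropic shift of an allylboron compound.

What do you have on the left? You have a single neutral molecule, and the right side holds the same atoms in a new arrangement. Start at boron. B2 carries three carbon substituents: two methyl groups and the methylene carbon C1. Does boron carry a fourth substituent or a formal charge as drawn? It carries neither.

Now walk along the chain. C1 bears two hydrogens and is joined by a single bond to C8. C8 bears one hydrogen and is joined by a double bond to C5. C5 bears one hydrogen and a benzene ring. That ring has six carbons and carries a cyano group in the meta position relative to C5. The two methyl groups, the ring and the cyano group appear in none of the bonds that change.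

Which carbon receives boron? It is C5, the other end of the three-carbon chain and the carbon that holds the ring. B2-C5 forms and B2-C1 breaks. What happens to the two bonds within the chain? C1-C8 rises to a double bond, and C8-C5 drops to a single bond.

In the product, C5 bears B2, the ring, a hydrogen and C8, which makes four different substituents, and the drawn structure specifies its configuration. C1 is now a methylene end with a double bond to C8.

B3LYP-D3(BJ)/def2-SVP for energies, geometries and harmonic frequencies alike, an ideal gas at 298.15 K and 1 atm; in this class one molecule passes through the saddle point, and barriers count from the reactant at its lowest located minimum. The Gibbs free energy of activation is the electronic barrier plus the changes in zero-point energy and thermal enthalpy, plus the entropy term, which is minus the temperature times the change in entropy. A correction of +4.2 kcal/mol leads from 16.2 kcal/mol in electronic energy to 20.4 kcal/mol in free energy. The entropy term alone comes to +4.0 kcal/mol: a single molecule keeps its translation and nearly all its rotation on the way to the saddle point. 131 reactions of the class are counted: their median correction is +2.8 kcal/mol, and four of five run from +1.4 kcal/mol to +4.1 kcal/mol; here it lies over that range. Adding 2.8 kcal/mol to the electronic barrier of each of these reactions gave the one in free energy to within 1.4 kcal/mol in at least four cases in five: the margin to keep. 16.2 kcal/mol plus 2.8 kcal/mol makes 19.0 kcal/mol; computed: 20.4 kcal/mol; the gap, 1.4 kcal/mol, lies inside the margin; the margin is the longer of that range's two sides from the median, so a reaction beyond the end nearer the median can still lie inside it.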